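Right, structures first. I start with the six-membered ring `C[c:5]1[cH:3][cH:6]c(=O)o[cH:4]1`. C4 is bonded to the ring oxygen, C6 is bonded to the carbonyl carbon, and C5 carries the methyl group. The ring holds the ester group within it. Now the partner, `O=[N+]([O-])c1ccc([C:8]#[CH:1])cc1`. C8 carries the nitrophenyl group, and C1 carries a hydrogen atom and no other group.

The whole step as drawn is `C[c:5]1[cH:3][cH:6]c(=O)o[cH:4]1.O=[N+]([O-])c1ccc([C:8]#[CH:1])cc1>>C[C:5]1=[CH:3][C@H:6]2C(=O)O[C@@H:4]1[CH:1]=[C:8]2c1ccc([N+](=O)[O-])cc1`.

As drawn, from left to right, this step is a Diels-Alder reaction of a 2-pyrone with an alkyne.

I read off the changes. Two bonds form, C6-C8 and C4-C1. C6-C3 drops to a single bond, and so does C5-C4. C3-C5 rises to a double bond. C8-C1 goes from triple to double. C4 and C6 end as bridgeheads of the product.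

Those are the drawn changes. I have two open questions. How high is the saddle point for these two new bonds at each level? How far does that number differ from one level to the next?

The calculation optimised the saddle point and the minima on both sides at B3LYP-D3(BJ)/def2-SVP in the gas phase. The other levels are single points on those geometries. Energies are given in electronic energy at B3LYP-D3(BJ)/def2-SVP in the gas phase, unless something else is named, and a barrier is counted from the separated molecules.

I begin at the geometry's own level, which has a barrier in electronic energy above the separated molecules at B3LYP-D3(BJ)/def2-SVP in the gas phase that comes to 15.7 kcal/mol. Next I keep the geometries and the functional, and take another basis set. That single point gives a barrier in electronic energy above the separated molecules at B3LYP-D3(BJ)/6-31G(d)//B3LYP-D3(BJ)/def2-SVP in the gas phase that comes to 14.5 kcal/mol. For the last level, functional and basis set are both new. There I find a barrier in electronic energy above the separated molecules at ωB97X-D/6-311+G(d,p)//B3LYP-D3(BJ)/def2-SVP in the gas phase that comes to 22.0 kcal/mol.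

Now the two ends of the step. What separates the product from the two starting molecules? I start again with the geometry's own level and write down a -38.9 kcal/mol reaction energy in electronic energy between the separate, relaxed molecules of the two sides at B3LYP-D3(BJ)/def2-SVP in the gas phase. Next in my list stands a -39.5 kcal/mol reaction energy in electronic energy between the separate, relaxed molecules of the two sides at B3LYP-D3(BJ)/6-31G(d)//B3LYP-D3(BJ)/def2-SVP in the gas phase. Then comes a -40.8 kcal/mol reaction energy in electronic energy between the separate, relaxed molecules of the two sides at ωB97X-D/6-311+G(d,p)//B3LYP-D3(BJ)/def2-SVP in the gas phase.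

Back to the saddle point. Which way does each single point shift the barrier, and by how much? I keep the same order of levels. In electronic energy in the gas phase, the change from B3LYP-D3(BJ)/def2-SVP to B3LYP-D3(BJ)/6-31G(d)//B3LYP-D3(BJ)/def2-SVP lowers the barrier, counted from the separated molecules, by 1.2 kcal/mol. One level remains. In electronic energy in the gas phase, the change from B3LYP-D3(BJ)/def2-SVP to ωB97X-D/6-311+G(d,p)//B3LYP-D3(BJ)/def2-SVP raises the barrier, counted from the separated molecules, by 6.3 kcal/mol.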